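On seeing `NC[N:5]=[C:8]=O` and `[CH2:9]=N` side by side, the forecaster thought of four atoms forced into one small ring. What can be read off the drawings before any number is known? In the reactants H9 sits on C9 of the imine, and N5 is double-bonded to C8 in the isocyanate, with the aminomethyl group on N5. In the product `[H]/N=[CH:9]\[C:8](=O)[NH:5]CN` C9 is bonded to the carbonyl carbon C8, and N5 carries the former H9 beside its aminomethyl group. So C8-C9 forms, N5-H9 forms, and C9-H9 breaks. The whole change reads `NC[N:5]=[C:8]=O.N=[CH2:9]>>[H]/N=[CH:9]\[C:8](=O)[NH:5]CN`, and the reacting atoms C9, H9, N5 and C8 form a ring of four atoms at the transition state.

How high would the barrier be? The forecaster reasoned that a hydrogen handed over inside so small a ring should be costly in itself. It reasoned further that the electronic match would be poor. In the forecaster's view C9 would be no nucleophile, and its hydrogen was thought to be neither acidic nor strongly hydridic. The forecaster judged that an electrophilic C8 and a somewhat basic N5 would help only slightly. The forecaster concluded that the barrier should be high.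

Where would the hydrogen stand at the saddle point? The forecaster pictured H9 roughly between its donor and its acceptor. It expected the bond from C9 to H9 to be stretched beyond its normal length, and it expected the new bond from N5 to H9 to be long as well. What would the transition state look like overall? The forecaster assumed a moderately favourable reaction energy, and it reasoned that the small ring would shape the barrier. The forecaster judged that the transition state would be central.

What has to be known before any of this can be tested is where the numbers come from.

Bond orders (Wiberg, IAO basis) and IAO charges are ours, at B3LYP-D3(BJ)/def2-SVP on the geometries of the RGD1 data set. The saddle point and the energies are that set's own: electronic energies at B3LYP-D3/TZVP in the gas phase, each side as the set optimised it, each molecule on its own. The set assigned the saddle point to this reaction with a trained classifier, and it reports no path followed from it at a DFT level.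

The geometry of the hydrogen comes up for inspection now. What is the distance to the nitrogen that receives it? The optimised saddle point has N5-H9 at 1.37 Å at the transition state. On this distance: the forecast of 1.35 Å for N5-H9 came out 0.02 Å too short, which counts as a hit. And what is the distance to the carbon that gives the hydrogen up? The same structure shows C9-H9 at 1.36 Å. The forecast of 1.40 Å for C9-H9 came out 0.04 Å too long, which counts as a hit. The third side of the ring to ask about is the carbon-carbon contact, and the calculation finds C8-C9 at 1.94 Å.

Lengths alone do not say how much bonding is present. The bond orders give C8-C9 with a bond order of 0.42, N5-H9 with a bond order of 0.35 and C9-H9 with a bond order of 0.38. The fourth side of the ring is the bond between the nitrogen and the carbonyl carbon, and there one finds N5-C8 with a bond order of 1.51.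

How far has each bond come, set against its values in reactant and product? For the new carbon-carbon bond, C8-C9 has made 45% of its change in bond order at the transition state. For the two bonds to hydrogen, N5-H9 has made 39% of its change in bond order, and C9-H9 has made 59% of its change in bond order. Over the set, the three forming and breaking bonds have made 48% of their change in bond order on average, and the spread among them is expressed by a synchronicity of 0.88 at the transition state. As to the look of the saddle point, the blind forecast that the transition state would be central holds: the transition state is central.

What remains is the energy. How does the product side compare with the reactant side? The data set's energies yield a reaction energy that comes to -21.9 kcal/mol. What does the way back cost? It faces an 85.2 kcal/mol reverse barrier above the product. And how high is the forward climb? The answer is a 63.3 kcal/mol barrier above the separate reactants. Against that number, the blind forecast of 38.0 kcal/mol for the barrier came out 25.3 kcal/mol too low.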